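`O=[S:2]1(=O)[CH2:4][CH:7]=[CH:3][C@H:9]1Oc1ccccc1>>O=[S:2]=O.c1ccc(O/[CH:9]=[CH:3]\[CH:7]=[CH2:4])cc1`

`O=[S:2]1(=O)[CH2:4][CH:7]=[CH:3][C@@H:9]1c1cccc(F)c1>>O=[S:2]=O.Fc1cccc(/[CH:9]=[CH:3]\[CH:7]=[CH2:4])c1`

The two reactions shown share their class: either one, taken from left to right as drawn, is a cheletropic loss of sulfur dioxide from a 3-sulfolene to a diene.

The phenoxy member and the 3-fluorophenyl member differ in a single group, the one on C9. On the left-hand side of each reaction stands one molecule with a five-membered ring. That ring is made up of S2, C4, C7, C3 and C9, and S2 carries two oxygen atoms. On the right-hand side stand two molecules: sulfur dioxide, which holds S2 and its two oxygen atoms, and an open chain of four carbon atoms in the sequence C4, C7, C3, C9. In both reactions, C4-S2 and C9-S2 break, and the ring is gone. C4-C7 rises to a double bond, C3-C9 rises to a double bond, and C7-C3 drops to a single bond. In the phenoxy member, an oxygen atom joins C9 to a phenyl ring. In the 3-fluorophenyl member, C9 is bonded directly to a carbon atom of a phenyl ring that bears a fluorine atom. On both sides of each reaction the group stands on C9 itself, an atom whose bonds change: on the left-hand side C9 is a ring atom bonded to S2, and on the right-hand side it is an end of the chain.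

At neither level is a structure relaxed again: reactants and products stand as optimised at B3LYP-D3(BJ)/def2-SVP; which member has the lower, that is the more negative, reaction energy is said only for differences above 1.0 kcal/mol; for both members the reaction energy is taken between the separate, relaxed molecules of the two sides, right-hand side less left-hand side; the reaction energies compared are electronic ones, for the gas phase.

The reaction energies at B3LYP/def2-SVP are -6.1 kcal/mol (the phenoxy member) and -2.4 kcal/mol (the 3-fluorophenyl member); the two differ by 3.7 kcal/mol, with the phenoxy member the lower.

At B3LYP-D3(BJ)/def2-SVP the phenoxy member shows a reaction energy of 3.1 kcal/mol, the 3-fluorophenyl member one of 6.3 kcal/mol; the phenoxy member's reaction energy is the lower of the two, by 3.2 kcal/mol.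

On paper, the 3-fluorophenyl member's reaction forwards and the phenoxy member's backwards add up to an exchange, whose energy is the 3-fluorophenyl member's reaction energy less the phenoxy member's.

As the level changes, the phenoxy member's reaction energy shifts by +9.2 kcal/mol, the 3-fluorophenyl member's by +8.7 kcal/mol; the difference was +3.7 kcal/mol and becomes +3.2 kcal/mol: a change of 0.5 kcal/mol.

For this class the count runs over 438 pairs, which draw on 294 reactions: signs aside, the median is 7.8 kcal/mol for a reaction energy's shift and 0.4 kcal/mol for a difference's change, and 1.1 kcal/mol bounds the change in eight pairs out of ten; of 334 pairs with a lower member at B3LYP/def2-SVP, that member is still the lower at B3LYP-D3(BJ)/def2-SVP in 312, the other one in none, and the call is too close in 22; this pair was itself counted for the class.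

If a further pair from the class is to be judged, the difference at B3LYP/def2-SVP is kept as the estimate at B3LYP-D3(BJ)/def2-SVP, with 1.1 kcal/mol either way covering eight cases out of ten; the lower member stays the lower in 312 of 334 pairs that can be ranked; single reaction energies are shifted at least twice as much, 7.8 kcal/mol against 0.4 kcal/mol in the median; the 1.1 kcal/mol reflects how the differences scatter, not how accurate either level is.

For this pair the rule is off by 0.5 kcal/mol, a miss within the 1.1 kcal/mol that covers eight pairs in ten; at B3LYP/def2-SVP as at B3LYP-D3(BJ)/def2-SVP, the lower reaction energy belongs to the phenoxy member.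

How often such an estimate holds was counted on some computed cases of the class; for further cases it may hold less often.

B3LYP-D3(BJ)/def2-SVP puts the reaction energies too low: on the same geometries ωB97M-V/def2-TZVP gives +11.7 kcal/mol for the phenoxy member and +15.9 kcal/mol for the 3-fluorophenyl member.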